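`C/[N:7]=[N+:8](\C)[N-:4]C(=O)C(F)(F)F.O=[N+]([O-])[CH:1]=[CH2:9]`

A methyl group on N7, a methyl group on N8, a trifluoroacetyl group on N4 and a nitro group on C1 are the substituents that can be read off the reaction as drawn: `C/[N:7]=[N+:8](\C)[N-:4]C(=O)C(F)(F)F.O=[N+]([O-])[CH:1]=[CH2:9]>>C[N:7]1[N:8](C)[N:4](C(=O)C(F)(F)F)[CH2:9][C@@H:1]1[N+](=O)[O-]`. The step drawn here, read from left to right, is a 1,3-dipolar cycloaddition of an azimine to an alkene. The azimine `C/[N:7]=[N+:8](\C)[N-:4]C(=O)C(F)(F)F` is an open chain of three nitrogens. N7 and N4 are the two ends of that chain, and N8 is its centre. The chain is drawn with a double bond between N7 and N8, a formal positive charge on N8 and a formal negative charge on N4. The carbonyl carbon of the trifluoroacetyl group is bonded directly to N4, and the three fluorines stand on the carbon next to that carbonyl. The alkene `O=[N+]([O-])[CH:1]=[CH2:9]` is nitroethene. Its C1 bears the nitro group and one hydrogen, its C9 is an unsubstituted methylene end with two hydrogens, and a double bond joins the two carbons.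

Read across the arrow, the labels pair the ends of the two molecules. N7-C1 forms, joining the methyl-bearing end of the chain to the carbon that holds the nitro group. N4-C9 forms, joining the acylated end of the chain to the methylene end. These are the two new bonds, and nothing is drawn as breaking. N7-N8 drops to a single bond, and C1-C9 drops to a single bond. The product `C[N:7]1[C@@H:1]([N+](=O)[O-])[CH2:9][N:4](C(=O)C(F)(F)F)[N:8]1C` is a saturated five-membered ring of three nitrogens and two carbons. Going round it, the atoms run N7, N8, N4, C9, C1 and close on N7. The formal charges on N8 and N4 are absent from this product, and the only formal charges left in it are those of the nitro group. The substituents stay on the atoms that carried them: methyl groups on N7 and N8, the trifluoroacetyl group on N4, the nitro group on C1. In the product C1 bears the nitro group, one hydrogen, N7 and C9, and it is drawn as a stereocentre of defined configuration. C9 is a ring methylene bonded to N4 and C1. The transition state of this step has the exo shape.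

Counted from the complex of the two partners, the energies are electronic, at B3LYP-D3(BJ)/def2-SVP in the gas phase; how far a bond has come is measured by the share made of its change in Wiberg bond order from end to end of the path. The barrier comes to 12.7 kcal/mol, the reaction energy to -24.4 kcal/mol. The saddle point in numbers: N7-C1 2.24 Å (bond order 0.31) and N4-C9 1.96 Å (bond order 0.46). At the saddle point the two forming bonds have come 39% of their way on the mean; its class, 45 steps computed alike, has a median of 39%, with eight of ten from 35% to 41%: this step lies inside that span. Of these steps the half with a reaction energy of -26.9 kcal/mol or under has its saddle points at a median of 38%, the other half at 40%: in this class the bonds have come less far at the saddle points of the more downhill steps; this step is of the less downhill half. Its class beside two others computed alike, in the order of their median reaction energies; each gives that median and the median of how far the bonds have come at the saddle points: a 1,3-dipolar cycloaddition of a nitrile oxide to an alkyne, 118 steps: -76.2 kcal/mol, 18%; this step's class, 45 steps: -26.9 kcal/mol, 39%; a 1,5-electrocyclisation of a vinyldiazo compound to a 3H-pyrazole, 58 steps: -2.4 kcal/mol, 41%. A next step of this step's class has 4 points to allow for around the class's median: eight of ten or more of its steps keep within that; less far the more downhill that next step is. At the more reliable ωB97M-V/def2-TZVP the median reaction energy for the 1,5-electrocyclisation of a vinyldiazo compound to a 3H-pyrazole would be about -9 kcal/mol in place of -2.4 kcal/mol.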